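I begin with what the forecaster could see. It had the structures and the bonds that change. It had no number of the calculation. I look at the same drawing.

`c1ccc2c(SC[C@@H](C(N2CC(O)=O)=O)[N:7]([C@@H](C(O)=O)CCc2ccccc2)CCC[CH2:8][Br:5])c1>>C(Cc1ccccc1)[C@@H]([N+:7]1([CH2:8]CCC1)[C@@H]1C(N(CC(O)=O)c2c(cccc2)SC1)=O)C(O)=O.[Br-:5]`

The reaction is a cyclisation in which an amine displaces bromide from its own chain.

I read the drawing now. N7 carries a four-carbon arm. C8 is the last carbon of that arm, and Br5 sits on it. N7-C8 forms. C8-Br5 breaks. The product holds a new five-membered ring. The other product is a bromide anion. That much is fixed by the structures. I commit to it and go on.

What would someone conclude from this alone? The forecaster reasoned that the lone pair of N7 should attack C8 from the rear. It expected charge to separate in this step. It argued that in the gas phase only the internal attraction between the developing ammonium and the bromide should help. It thought the two branched carbons on N7 should make a fourth bond costly. It expected the tether to bend N7, C8 and Br5 away from a straight line. Against that, it thought the two acid groups could help the departing bromide. It reasoned that the carbonyl dipole of the ring might help too. The forecaster concluded with a single figure for the barrier.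

Then it turned to the shape of the transition state. The forecaster reasoned that charge separation should be costly in the gas phase, so the transition state should be late. It expected C8-Br5 to be strongly stretched there. It expected N7-C8 to be fairly short there.

Those are the expectations. Now I turn to the calculation.

The source of the energies and geometries is a neural network potential, OrbMol v2. Barriers count from the minimum on the reactant side, in gas-phase electronic energy.

I want the height of the step before anything else. The calculation puts it at a 33.2 kcal/mol barrier. The blind forecast of 23.0 kcal/mol for the barrier lay 10.2 kcal/mol too low. Next comes a reaction energy that comes to 12.6 kcal/mol between the path's two minima, where the products remain together as an ion pair. The path started from a single starting conformer.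

Now the two bonds, one at a time. GFN2-xTB yielded the Wiberg bond orders.

I take the new bond. The computed structures give N7-C8 with a bond order of 0.38 in the transition structure. They also give N7-C8 measuring 1.55 Å at the product end of the path and N7-C8 measuring 1.96 Å at the saddle. The guess of 2.08 Å for N7-C8 came out 0.12 Å too long.

I take the other bond. Here I find C8-Br5 with a bond order of 0.49. The optimised structures have C8-Br5 of length 1.96 Å in the path's first minimum and C8-Br5 measuring 2.62 Å at the transition state. The guess of 2.50 Å for C8-Br5 was 0.12 Å too short. The potential mimics ωB97M-V in def2-TZVPD. The uphill reaction energy belongs to the gas phase. A polar solvent stabilises the ammonium and bromide ions, and there such a ring closure runs downhill.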